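In the reactant `C[B:4](C)[C@H:5]1[CH:1]=[CH:8][CH:6]=[C:7]1F`, boron atom B4 carries two methyl groups and is attached to C5, a saturated ring carbon that also bears one hydrogen. The two ring neighbours of C5 differ: C7 bears a fluorine atom, and C1 bears a hydrogen. The reaction as drawn is `C[B:4](C)[C@H:5]1[CH:1]=[CH:8][CH:6]=[C:7]1F>>C[B:4](C)[C@@H:1]1[CH:5]=[C:7](F)[CH:6]=[CH:8]1`. As drawn, from left to right, this step is a [1,5]-sigmatropic shift of a boryl group around a cyclopentadiene ring.

The ring of the reactant holds five carbon atoms. Going round from C5, the sequence runs to C1, which is joined by a double bond to C8; C8 is joined by a single bond to C6; C6 is joined by a double bond to C7, and C7 closes the ring back to C5. The atom that receives boron is C1, the neighbour of C5 that bears no fluorine. B4-C5 breaks and B4-C1 forms. Both methyl groups stay on boron, and every ring atom keeps its own substituent: each of C1, C5, C6 and C8 keeps a hydrogen, and C7 keeps the fluorine. The double bonds of the ring change places. C1-C8 drops to a single bond, and so does C6-C7, whereas C5-C7 rises to a double bond, and so does C8-C6. In the product, C1 is the saturated ring carbon and a stereocentre, bearing the dimethylboryl group and a hydrogen. The fluorine-bearing C7 is no longer a direct neighbour of the boron-bearing carbon: C5 now stands between them.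

Gas phase, electronic energies, barriers from the reactant at its lowest located minimum; the geometries come from B3LYP-D3(BJ)/def2-SVP. This step's barrier reads 3.6 kcal/mol at B3LYP/def2-SVP and 3.5 kcal/mol at B3LYP-D3(BJ)/def2-SVP, a move by -0.1 kcal/mol. Its class, 44 steps computed alike, has a median of +0.1 kcal/mol for that change, with eight of ten from -0.9 kcal/mol to +0.8 kcal/mol: this step lies inside that span. Between B3LYP/def2-SVP and B3LYP-D3(BJ)/def2-SVP the class's median move is small, +0.1 kcal/mol: on a next step of this class computed alike it is the allowance that counts: 1.0 kcal/mol around the barrier at B3LYP/def2-SVP with the median added, as in eight of ten or more of these steps. On this step itself 3.6 kcal/mol with the median added gives 3.7 kcal/mol, 0.2 kcal/mol from the 3.5 kcal/mol at B3LYP-D3(BJ)/def2-SVP: within that allowance; taken as it is, the barrier at B3LYP/def2-SVP misses that at B3LYP-D3(BJ)/def2-SVP by 0.1 kcal/mol; this step is one of the 44 steps counted.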